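`Fc1cc(F)cc(C[C:2]#[CH:6])c1.C[S:4][OH:9]`

Which bonds change when this sulfenic acid meets this alkyne, and what barrier does the step have?

On the alkyne, C6 is the terminal carbon and carries one hydrogen, while C2 carries a methylene group that links it to a benzene ring, as the drawing shows: `Fc1cc(F)cc(C[C:2]#[CH:6])c1.C[S:4][OH:9]>>C[S@:4]([C:2](Cc1cc(F)cc(F)c1)=[CH2:6])=[O:9]`.

As drawn, from left to right, this step is a syn addition of a sulfenic acid to an alkyne over five centres, giving the vinyl sulfoxide.

The benzene ring bears two fluorine atoms, each meta to the methylene group and meta to the other. In the sulfenic acid, S4 carries a methyl group and O9, and O9 carries H9. Two bonds form, C2-S4 and C6-H9, and one breaks, O9-H9: H9 passes from O9 to the terminal carbon. C6-C2, a triple bond in the alkyne, stands as a double bond in the product, with two hydrogens on C6 and none on C2. In the product, S4 bears the methyl group, C2 and a doubly bonded O9, and it is a stereocentre drawn with one configuration.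

Barriers are told in electronic energy, at B3LYP-D3(BJ)/def2-SVP; a solvent model enters by single points alone, on the geometries optimised in the gas phase; as its zero a barrier has the separated molecules. From the gas phase to a conductor-like polarizable continuum model of acetonitrile this step's barrier goes from 4.8 kcal/mol to 7.8 kcal/mol: a change of +3.0 kcal/mol. Across the 338 steps counted in this class, the same change of medium shifts the barrier by +3.0 kcal/mol in the median, and by +2.3 kcal/mol to +3.7 kcal/mol in eight of ten; this step belongs to those counted and lies within that span. With a further step of the class in view, to get the barrier in the conductor-like model of acetonitrile, add 3.0 kcal/mol to the one in the gas phase; the margin that goes with the estimate is 0.7 kcal/mol, the farthest that the span runs from its median; the margin is as wide as the shift scatters in the class and says nothing of a model's accuracy. Put to this step, the rule gives 4.8 kcal/mol plus 3.0 kcal/mol, or 7.8 kcal/mol: to the tenth the barrier computed in the conductor-like model of acetonitrile; had nothing been added, 3.0 kcal/mol would lie between the two.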